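What sits at the reacting atoms of `CO[C:3](=[O:2])[CH-:8][N+:5]#[C:4]C1CCCC1>>CO[c:3]1[o:2][c:4](C2CCCC2)[n:5][cH:8]1`? On the left, C3 carries a methoxy group and a double bond to O2. C8 carries one hydrogen and a formal negative charge, and it stands between C3 and N5. N5 carries a formal positive charge and a triple bond to C4, and C4 carries a cyclopentyl ring.

The step drawn here, read from left to right, is a ring closure of a C-acyl nitrile ylide to an oxazole.

What stands on each side? The left side, `CO[C:3](=[O:2])[CH-:8][N+:5]#[C:4]C1CCCC1`, is an open chain with opposite formal charges on the neighbours C8 and N5, and the cyclopentyl ring is its one ring. The right side, `COc1cnc(C2CCCC2)o1`, has no formal charges and holds a second ring beside the cyclopentyl ring.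

Which bonds are new and which are gone? C4-O2 forms, and it closes the ring of five atoms O2, C3, C8, N5 and C4. No bond is gone.

What becomes of the bonds inside the new ring? Written with localised double bonds, the ring shows three further changes. C3-O2 drops to a single bond. C8-C3 rises to a double bond. C4-N5 drops to a double bond.

Reaction energies are differences between the reactant and the product, each at its lowest located minimum; the comparison is of electronic energies in the gas phase; both levels are run on one set of geometries, from B3LYP-D3(BJ)/def2-SVP.

From B3LYP-D3(BJ)/def2-SVP to ωB97M-V/def2-TZVP this step's reaction energy goes from -20.0 kcal/mol to -28.1 kcal/mol; the shift is -8.1 kcal/mol.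

For this class (54 counted steps), the shift has its median at -7.9 kcal/mol; -8.7 kcal/mol to -6.6 kcal/mol holds eight of ten; this step, one of those counted, lies inside that span.

Given a further step of the class, take 7.9 kcal/mol off its reaction energy at B3LYP-D3(BJ)/def2-SVP to estimate the one at ωB97M-V/def2-TZVP, allowing 1.3 kcal/mol, as far as that span reaches from the median; that margin is on the change of level alone.

On this step: -20.0 kcal/mol less 7.9 kcal/mol gives -27.9 kcal/mol; the calculation at ωB97M-V/def2-TZVP has -28.1 kcal/mol, 0.2 kcal/mol away, inside the margin; the rule aside, 8.1 kcal/mol separates the value at B3LYP-D3(BJ)/def2-SVP from the value at ωB97M-V/def2-TZVP.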